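Which bonds change in `COC(=O)O[C:9]1=[CH:4][CH2:3][O:1][C:8](=O)[CH2:7]1>>COC(=O)O[C:9]([CH:4]=[CH2:3])=[CH2:7].O=[C:8]=[O:1]`, and what sits at the reacting atoms? As drawn, from left to right, this step is a retro-hetero-Diels-Alder loss of carbon dioxide from a 3,6-dihydro-2-pyranone to a diene. C9 carries the oxygen of a methyl carbonate group and is joined to C4 by the ring double bond, and C4 bears one hydrogen. C3 and C7 are both methylene carbons. C3 stands between C4 and the ring oxygen O1, while C7 stands between C9 and the carbonyl carbon C8. C8 is bonded to O1 and carries a carbonyl oxygen outside the ring, so the ring of six atoms holds an ester group at O1 and C8. Two bonds break: C3-O1 and C7-C8. These two breaks free C8 with its two oxygens as carbon dioxide, in which O1-C8 rises to a double bond. The four carbons C7, C9, C4 and C3 form the open chain of the diene. In that chain, C7-C9 rises to a double bond, C4-C3 rises to a double bond, and C9-C4 drops to a single bond. The barriers told here are electronic energies, all at B3LYP-D3(BJ)/def2-SVP; the geometries are those optimised in the gas phase, and a solvent model enters by single-point energies on them; each barrier stands above the reactant at its lowest located minimum. For this step a barrier of 38.1 kcal/mol in the gas phase stands beside one of 35.2 kcal/mol in a conductor-like polarizable continuum model of acetonitrile: a change of -2.9 kcal/mol. In the class as counted, 493 steps, this change of medium moves the barrier by -2.4 kcal/mol in the median; -4.2 kcal/mol to -0.8 kcal/mol covers eight of ten steps; this step, itself counted, lies within that span. Should a further step of the class come up, the barrier in the conductor-like model of acetonitrile is estimated as the one in the gas phase less 2.4 kcal/mol; the margin that goes with the estimate is 1.8 kcal/mol, the span's greatest distance from the median; no error of a continuum model is in that margin, only the spread of the shift; with 1.8 kcal/mol of margin on 2.4 kcal/mol, eight cases of ten share the sign of the shift, while its size runs from -4.2 kcal/mol to -0.8 kcal/mol. For the step at hand, 38.1 kcal/mol less 2.4 kcal/mol gives 35.7 kcal/mol; in the conductor-like model of acetonitrile the calculation finds 35.2 kcal/mol, and that leaves 0.5 kcal/mol, inside the margin; with nothing taken off the gap would be 2.9 kcal/mol.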